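In `[CH2:5]=[O+:2][O-:1]` the methylene carbon C5 is double-bonded to O2, which carries the formal positive charge, and O2 is bonded to the terminal, formally negative O1. In `[CH2:8]=[C:6](C=O)CC` the double bond joins an unsubstituted methylene carbon, C8, to C6, and C6 bears both an ethyl group and an aldehyde group.

What must happen to reach `CC[C@:6]1(C=O)[CH2:8][CH2:5][O:2][O:1]1`? The bond C5-C8 forms and the bond O1-C6 forms. The product ring has five members, two of them neighbouring oxygen atoms. C6 ends with four substituents other than hydrogen. The shape of the transition state is exo, with the aldehyde carbonyl group s-cis to the reacting C6-C8 double bond.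

How high should the climb be? The forecaster reasoned that a carbonyl oxide is a very reactive dipole with an easily disrupted pi system. It thought that the conjugated aldehyde would keep the orbital match good. It also expected that building a quaternary centre at C6 would cost some energy, so that the barrier should lie a little above that of a plain alkene. For the reaction energy, the forecaster argued that trading two weak pi interactions for two new sigma bonds should release much energy.

A convention comes before any energy: what follows is electronic energy at ωB97M-V/def2-TZVP on geometries from B3LYP-D3(BJ)/def2-SVP in the gas phase wherever nothing else is named, with each barrier counted from the separated molecules. For this saddle point the calculation finds a -5.0 kcal/mol barrier in electronic energy above the separated molecules at ωB97M-V/def2-TZVP//B3LYP-D3(BJ)/def2-SVP in the gas phase. On the height of the climb, the blind forecast of 7.0 kcal/mol for the barrier in electronic energy above the separated molecules at ωB97M-V/def2-TZVP//B3LYP-D3(BJ)/def2-SVP in the gas phase was 12.0 kcal/mol too high. The blind forecast of -48.0 kcal/mol for the reaction energy in electronic energy between the separate, relaxed molecules of the two sides at ωB97M-V/def2-TZVP//B3LYP-D3(BJ)/def2-SVP in the gas phase was 21.6 kcal/mol too high.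

What does the kind of energy do to this number? As a start, going from electronic energy to electronic energy with zero-point energy at B3LYP-D3(BJ)/def2-SVP in the gas phase raises the barrier, counted from the separated molecules, by 1.5 kcal/mol. With the zero-point term the result is a -3.4 kcal/mol barrier in electronic energy with zero-point energy above the separated molecules at ωB97M-V/def2-TZVP//B3LYP-D3(BJ)/def2-SVP in the gas phase, and the next kind is a -4.0 kcal/mol barrier in enthalpy above the separated molecules at ωB97M-V/def2-TZVP//B3LYP-D3(BJ)/def2-SVP in the gas phase. Then comes an 8.5 kcal/mol barrier in free energy (harmonic, 1 atm) above the separated molecules at ωB97M-V/def2-TZVP//B3LYP-D3(BJ)/def2-SVP in the gas phase.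

How are the soft vibrations handled? In the treatment after Grimme each vibration's entropy lies between that of a harmonic oscillator and that of a free rotor, closer to the rotor the softer the vibration, while zero-point energy and enthalpy stay harmonic. This treatment yields an 8.8 kcal/mol barrier in free energy (low modes after Grimme, 1 atm) above the separated molecules at ωB97M-V/def2-TZVP//B3LYP-D3(BJ)/def2-SVP in the gas phase. The other standard state has a 6.9 kcal/mol barrier in free energy (low modes after Grimme, 1 M) above the separated molecules at ωB97M-V/def2-TZVP//B3LYP-D3(BJ)/def2-SVP in the gas phase.

What do other levels give on the same geometries? Side by side, on the geometries optimised at B3LYP-D3(BJ)/def2-SVP, the saddle point's and those of the minima on both sides, the barrier in electronic energy above the separated molecules in the gas phase comes to -8.1 kcal/mol at B3LYP-D3(BJ)/def2-SVP, -8.3 kcal/mol at B3LYP-D3(BJ)/6-31G(d), -4.3 kcal/mol at B3LYP-D3(BJ)/def2-TZVP, -8.0 kcal/mol at PBE0-D3(BJ)/def2-SVP and -5.0 kcal/mol at ωB97M-V/def2-TZVP. Against the geometry's own level, going from B3LYP-D3(BJ)/def2-SVP to B3LYP-D3(BJ)/def2-TZVP//B3LYP-D3(BJ)/def2-SVP, in electronic energy in the gas phase, raises the barrier, counted from the separated molecules, by 3.8 kcal/mol.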